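`C[Si](C)(C)Cc1ccc(-[c:2]2[n:3][s:9][c:5](=O)[o:4]2)s1`

C2 sits in the heterocycle and carries the thiophene ring as its one substituent, so the reacting ring hangs straight off that thiophene. The other carbon beside the thiophene sulfur holds a methylene group linked to a silicon atom with three methyl groups. C5 holds the carbonyl oxygen, and its ring neighbours are S9 and O4. With labels on the reacting atoms, the step is `C[Si](C)(C)Cc1ccc(-[c:2]2[n:3][s:9][c:5](=O)[o:4]2)s1>>C[Si](C)(C)Cc1ccc([C:2]#[N+:3][S-:9])s1.O=[C:5]=[O:4]`.

The heterocycle in the reactant is a five-membered ring with two carbons, one nitrogen, one sulfur and one oxygen, and a carbonyl oxygen outside the ring. Going round from C2, the ring runs to N3, S9, C5, O4 and back to C2. On the right-hand side of the arrow the ring is gone and two molecules stand there. One is carbon dioxide, built from C5, O4 and the carbonyl oxygen. The other keeps the thiophene, the methylene group and the trimethylsilyl group untouched and ends in a short chain of C2, N3 and S9.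

To get there, two ring bonds must break: C2-O4 and S9-C5. Cutting those two splits the ring into a three-atom fragment, C2, N3 and S9, and a two-atom fragment, C5 and O4. C5 keeps its carbonyl oxygen, and C5-O4 rises to a double bond. C2-N3 is drawn as a double bond in the ring and as a triple bond in the product. N3 carries a formal positive charge in that product and S9 a formal negative one, and S9 is bonded to N3 alone. This is one molecule coming apart into two, with no partner needed. How high is the climb from the ring to the two fragments?

No structure was relaxed in a solvent: each number there rests on single points at the gas-phase geometries and is set against the gas phase; energies are electronic, at B3LYP-D3(BJ)/def2-SVP, the barrier counted from the minimum at the reactant end of the path; 0.5 kcal/mol or less counts as about the same. For this ring opening the calculation arrives at a barrier of 33.3 kcal/mol in the gas phase. Acetonitrile lowers the barrier by 1.8 kcal/mol in the conductor-like model and lowers it by 1.7 kcal/mol in SMD. Toluene lowers the barrier by 0.9 kcal/mol in the conductor-like model and lowers it by 1.1 kcal/mol in SMD. In the conductor-like model the barrier comes out 0.9 kcal/mol lower in acetonitrile than in toluene. By charge is meant the IAO charge. The labelled atoms are C2, N3, S9, C5 and O4, the ring atoms of the heterocycle as drawn, where C2-O4 and S9-C5 break, C5-O4 rises to a double bond and C2-N3 rises to a triple bond. Signs aside, the labelled atoms bear 0.20 e less charge at the transition state than at the reactant end of the path. Take 100 steps computed alike whose labelled atoms bear over 0.10 e less charge, signs aside, at the transition state: acetonitrile in the conductor-like model lowers the barrier in 31 of them, leaves it about the same in 35 and raises it in 34; this step is among the 31 with the lower barrier; in SMD acetonitrile lowers this step's barrier. This step's gas-phase barrier is better taken from ωB97M-V/def2-TZVP, which on the same geometries gives 41.0 kcal/mol.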